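Look at the two molecules as drawn, before anything else. You have the azide `C[N:2]=[N+:1]=[N-:7]`: a methyl group sits on N2, N1 stands in the middle, and N7 at the end carries no group at all. You also have the alkene `CC(C)[C:9](C)=[CH2:4]`: C9 bears a methyl group and an isopropyl group, while C4 is a bare methylene end. So each molecule has one substituted end and one free end.

What can these two do? N2 and N7 must each find a carbon, and there are two ways to arrange that. On the substituted carbon at substituted nitrogen path, drawn as `C[N:2]=[N+:1]=[N-:7].CC(C)[C:9](C)=[CH2:4]>>CC(C)[C@:9]1(C)[N:2](C)[N:1]=[N:7][CH2:4]1`, N2-C9 forms and N7-C4 forms, and the product is `CC(C)[C@@]1(C)CN=NN1C`. On the substituted carbon at terminal nitrogen path, drawn as `C[N:2]=[N+:1]=[N-:7].CC(C)[C:9](C)=[CH2:4]>>CC(C)[C@:9]1(C)[N:7]=[N:1][N:2](C)[CH2:4]1`, N2-C4 forms and N7-C9 forms, and the product is `CC(C)[C@@:9]1(C)[CH2:4][N:2](C)[N:1]=[N:7]1`. Each product holds a five-membered ring. In both, C9-C4 drops to a single bond and N2-N1 drops to a single bond. The bonds are the same in kind, and only the pairing of the ends differs.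

Which pairing should you back? Here is what a forecaster made of the structures alone. One would expect the two alkyl groups on C9 to raise the occupied orbital of the alkene and to place its largest coefficient on C4. C9 should then take on the positive character as the bond forms. The forecaster reasoned that N7 would be the electron-deficient end of the azide. It reasoned that N2 would be the electron-rich end. The forecaster concluded that the electronic match would be N7 with C4 and N2 with C9. It reasoned that bringing the methyl group on N2 next to C9 would cost something. The forecaster expected that this cost would trim the margin. The forecaster judged that the electronic preference would outweigh that cost, and it guessed a definite figure for the gap. The forecaster expected that the substituted carbon at substituted nitrogen path would have the lower barrier.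

What follows is electronic energy at ωB97M-V/def2-TZVP on geometries from B3LYP-D3(BJ)/def2-SVP in the gas phase, with each barrier counted from the separated molecules, wherever nothing else is named. Start with the order of the two paths: the blind forecast that the substituted carbon at substituted nitrogen path would have the lower barrier holds: the barrier in electronic energy above the separated molecules at ωB97M-V/def2-TZVP//B3LYP-D3(BJ)/def2-SVP in the gas phase on the substituted carbon at substituted nitrogen path, 19.8 kcal/mol, is lower than that on the substituted carbon at terminal nitrogen path, 22.0 kcal/mol. The blind forecast of 1.5 kcal/mol for the gap by which the substituted carbon at substituted nitrogen path would lie below the other, both barriers taken in electronic energy above the separated molecules at ωB97M-V/def2-TZVP//B3LYP-D3(BJ)/def2-SVP in the gas phase, came out 0.7 kcal/mol too small, which counts as a hit.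

Now put the two barriers side by side: the barrier in electronic energy above the separated molecules at ωB97M-V/def2-TZVP//B3LYP-D3(BJ)/def2-SVP in the gas phase of the substituted carbon at substituted nitrogen path lies 2.2 kcal/mol below that of the substituted carbon at terminal nitrogen path. The substituted carbon at substituted nitrogen path is favoured over the substituted carbon at terminal nitrogen path, of the paths computed.

What about the far side of the barriers, the products themselves? There, the reaction energy in electronic energy between the separate, relaxed molecules of the two sides at ωB97M-V/def2-TZVP//B3LYP-D3(BJ)/def2-SVP in the gas phase on the substituted carbon at substituted nitrogen path, -31.5 kcal/mol, is higher than that on the substituted carbon at terminal nitrogen path, -33.0 kcal/mol.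

Next, step inside the two transition states, where the reacting atoms form a ring of five atoms. The charges are IAO charges and the bond orders are of Wiberg's kind, in the IAO basis, at B3LYP-D3(BJ)/def2-SVP. How far have the new bonds come? The transition state is early in both paths, and the mean share of their change in bond order that the two forming bonds have made at the transition state of the substituted carbon at terminal nitrogen path, 34%, and that at the transition state of the substituted carbon at substituted nitrogen path, 34%, are about the same. And the balance between the two new bonds in each path? The synchronicity at the transition state of the substituted carbon at substituted nitrogen path, 0.89, is smaller than that at the transition state of the substituted carbon at terminal nitrogen path, 1.00.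

What do the charges look like? The charge on N2 at the transition state of the substituted carbon at substituted nitrogen path, -0.23 e, is more negative than that at the transition state of the substituted carbon at terminal nitrogen path, -0.20 e. Move along the azide to its terminal nitrogen, and the calculation has N7 with a charge of -0.17 e at the transition state of the substituted carbon at substituted nitrogen path, beside N7 with a charge of -0.19 e at the transition state of the substituted carbon at terminal nitrogen path. Now cross to the alkene, where you find C9 with a charge of 0.07 e at the transition state of the substituted carbon at substituted nitrogen path and C4 with a charge of -0.31 e. The other path shows C9 with a charge of 0.02 e at the transition state of the substituted carbon at terminal nitrogen path and C4 with a charge of -0.26 e.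

For one last look at the two barriers, the barrier in electronic energy above the separated molecules at B3LYP-D3(BJ)/def2-SVP in the gas phase on the substituted carbon at terminal nitrogen path, 15.7 kcal/mol, is higher than that on the substituted carbon at substituted nitrogen path, 13.5 kcal/mol.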